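`C[C@:4]12[CH:1]=[CH:10][C@H:9]([CH2:8][CH2:11]1)[C:6](C(F)(F)F)=[C:5]2[N+](=O)[O-]>>C[c:4]1[cH:1][cH:10][cH:9][c:6](C(F)(F)F)[c:5]1[N+](=O)[O-].[CH2:8]=[CH2:11]`

`O=[N+]([O-])[C:5]1=[C:6](C(F)(F)F)[C@@H:9]2[CH:10]=[CH:1][C@@:4]1(Cl)[CH2:11][CH2:8]2>>O=[N+]([O-])[c:5]1[c:4](Cl)[cH:1][cH:10][cH:9][c:6]1C(F)(F)F.[CH2:8]=[CH2:11]`

Read from left to right, both reactions drawn here are of one class: each is a retro-Diels-Alder loss of an alkene from a bicyclooctadiene to an arene.

The single change between the two structures lies on C4: the methyl member carries a methyl group there, the chloro member a chlorine atom. Every other atom is common to both. Each molecule has a bicyclic carbon skeleton with two bridgeheads, C4 and C9, linked by three bridges of two carbons each. C9 bears a hydrogen atom. One bridge is the saturated pair C11 and C8, with C11 bonded to C4 and C8 bonded to C9. Another is the double bond C1-C10, with C1 bonded to C4 and C10 bonded to C9. The remaining bridge is the double bond C6-C5: C5, bonded to C4, bears a nitro group, and C6, bonded to C9, bears a trifluoromethyl group. In both members, C4-C11 and C9-C8 break; these are the two bonds that break, and no bond forms between atoms that were apart. The group that is changed stands directly on C4, an end of the breaking bond C4-C11. C8-C11 rises to a double bond, and that pair of carbons leaves as ethene. C4, C1, C10, C9, C6 and C5 stay bonded in one ring, drawn in the other product as a benzene ring. That arene keeps the member's group on C4 and the nitro and trifluoromethyl groups on C5 and C6, and C1, C10 and C9 each bear one hydrogen atom in it.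

Either member's barrier starts from the reactant at its lowest located minimum; the geometries come from the gas phase for both media; every barrier below is an electronic energy at B3LYP-D3(BJ)/def2-SVP; gaps of 1.0 kcal/mol or less are left uncalled. In the gas phase the barrier is 28.6 kcal/mol for the methyl member and 29.4 kcal/mol for the chloro member; with 0.8 kcal/mol between the two, the barriers are too close to call. For the methyl member the barrier in a conductor-like polarizable continuum model of toluene is 28.2 kcal/mol, for the chloro member it is 29.3 kcal/mol; the gap is 1.1 kcal/mol, and the lower barrier is the methyl member's. The change from the gas phase to the conductor-like model of toluene moves the methyl member's barrier by -0.4 kcal/mol and the chloro member's by -0.1 kcal/mol; with its sign, as the chloro member's barrier less the methyl member's, the gap reads +0.8 kcal/mol and then +1.1 kcal/mol: a move of 0.3 kcal/mol. Over 130 counted pairs, made of 110 reactions of this class, 0.3 kcal/mol is the median size of a barrier's move and 0.2 kcal/mol that of a gap's; eight of ten gaps move by 0.5 kcal/mol or less; taken over the 61 pairs whose gap is called in the gas phase: the same order in the conductor-like model of toluene in 59, the other order in none, too close to call in 2; the class's count takes in this pair too. With a further pair of the class in view, the gap in the conductor-like model of toluene is usually found within 0.5 kcal/mol of the gap in the gas phase; a single barrier moves further, though by less than twice as much: 0.3 kcal/mol in the median against 0.2 kcal/mol; these numbers leave aside how near the continuum model comes to the truth. With 0.3 kcal/mol, the move of this pair's gap lies within the allowance of 0.5 kcal/mol; and an order that cannot be called in the gas phase is called in the conductor-like model of toluene: the lower barrier is the methyl member's.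

How often such an estimate holds was counted on some computed cases of the class; for further cases it may hold less often.

Outside that comparison, on the same geometries, the more reliable ωB97M-V/def2-TZVP gives gas-phase barriers of 35.8 kcal/mol for the methyl member and 36.8 kcal/mol for the chloro member.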